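Start with what the drawing gives you. The lactone `O=[C:7]1[CH2:2][CH:8]=[CH:5][C@H:9](C2CCC2)[O:3]1` is a six-membered ring made of C7, C2, C8, C5, C9 and O3. C7 is the carbonyl carbon of the ester group, with the methylene C2 on one side and the ring oxygen O3 on the other. C9 carries the cyclobutyl group and one hydrogen, and it is bonded to O3. C8 and C5 are the two carbons of the ring double bond, sitting between C2 and C9. To reach the products, C2-C7 and C9-O3 break. O3-C7 rises to a double bond, C2-C8 rises to a double bond, C5-C9 rises to a double bond, and C8-C5 drops to a single bond. What leaves is carbon dioxide, `O=C=O`, and what stays is the diene `[CH2:2]=[CH:8]/[CH:5]=[CH:9]\C1CCC1`, with the cyclobutyl group on C9.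

As drawn, from left to right, this step is a retro-hetero-Diels-Alder loss of carbon dioxide from a 3,6-dihydro-2-pyranone to a diene.

From these structures the forecaster reasoned that the six electrons of the ring could reorganize in one cyclic transition state. It reasoned that two sigma bonds must stretch before the new pi bonds would deliver anything. The forecaster thought a polarized carbon-oxygen bond should break more easily than a carbon-carbon bond of a carbocycle. It expected the stable carbon dioxide fragment to pull the barrier below that of an all-carbon ring. The forecaster judged the cyclobutyl group a simple alkyl group that should do little. For the whole reaction, the forecaster reasoned that two sigma bonds lost would trade against two pi bonds gained plus the very strong second carbonyl bond of carbon dioxide, mistakenly leaving out the C8-C5 pi bond that is also lost. It expected the cis geometry of the diene to cost a little. It expected the fragmentation to release energy on balance.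

Now for the energies. Energies are given in electronic energy at ωB97M-V/def2-TZVP//B3LYP-D3(BJ)/def2-SVP in the gas phase, unless something else is named, and a barrier is counted from the reactant at its lowest located minimum. The calculation puts the step at a barrier of 48.3 kcal/mol in electronic energy above the reactant at its lowest located minimum at ωB97M-V/def2-TZVP//B3LYP-D3(BJ)/def2-SVP in the gas phase. On that climb, the blind forecast of 45.0 kcal/mol for the barrier in electronic energy above the reactant at its lowest located minimum at ωB97M-V/def2-TZVP//B3LYP-D3(BJ)/def2-SVP in the gas phase was 3.3 kcal/mol too low. For the overall balance, the computed result is a reaction energy of 3.9 kcal/mol in electronic energy between the separate, relaxed molecules of the two sides at ωB97M-V/def2-TZVP//B3LYP-D3(BJ)/def2-SVP in the gas phase. The blind forecast of -10.0 kcal/mol for the reaction energy in electronic energy between the separate, relaxed molecules of the two sides at ωB97M-V/def2-TZVP//B3LYP-D3(BJ)/def2-SVP in the gas phase was 13.9 kcal/mol too low.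

What do other levels give on the same structures? With the saddle point and the minima on both sides kept as optimised at B3LYP-D3(BJ)/def2-SVP, the barrier in electronic energy above the reactant at its lowest located minimum in the gas phase comes to 41.7 kcal/mol at B3LYP-D3(BJ)/def2-SVP, 40.5 kcal/mol at B3LYP-D3(BJ)/6-31G(d), 49.1 kcal/mol at M06-2X/def2-TZVP, 45.6 kcal/mol at ωB97X-D/6-311+G(d,p) and 48.3 kcal/mol at ωB97M-V/def2-TZVP. Each can also be read against the level that made the geometries, which gives three comparisons. On the first comparison, going from B3LYP-D3(BJ)/def2-SVP to B3LYP-D3(BJ)/6-31G(d)//B3LYP-D3(BJ)/def2-SVP, in electronic energy in the gas phase, lowers the barrier, counted from the reactant at its lowest located minimum, by 1.2 kcal/mol. For the second, going from B3LYP-D3(BJ)/def2-SVP to M06-2X/def2-TZVP//B3LYP-D3(BJ)/def2-SVP, in electronic energy in the gas phase, raises the barrier, counted from the reactant at its lowest located minimum, by 7.4 kcal/mol. The third has it that going from B3LYP-D3(BJ)/def2-SVP to ωB97X-D/6-311+G(d,p)//B3LYP-D3(BJ)/def2-SVP, in electronic energy in the gas phase, raises the barrier, counted from the reactant at its lowest located minimum, by 3.9 kcal/mol.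

Solvent comes last, with two continuum models for each of two solvents. For the first solvent, going from the gas phase to a conductor-like polarizable continuum model of acetonitrile at B3LYP-D3(BJ)/def2-SVP, in electronic energy, lowers the barrier, counted from the reactant at its lowest located minimum, by 2.5 kcal/mol. Its companion model has it that going from the gas phase to the SMD (solvation model based on density) continuum model of acetonitrile at B3LYP-D3(BJ)/def2-SVP, in electronic energy, lowers the barrier, counted from the reactant at its lowest located minimum, by 1.9 kcal/mol. Turning to the second solvent, going from the gas phase to a conductor-like polarizable continuum model of toluene at B3LYP-D3(BJ)/def2-SVP, in electronic energy, lowers the barrier, counted from the reactant at its lowest located minimum, by 1.3 kcal/mol. Its companion model has it that going from the gas phase to the SMD (solvation model based on density) continuum model of toluene at B3LYP-D3(BJ)/def2-SVP, in electronic energy, moves the barrier, counted from the reactant at its lowest located minimum, by 0.7 kcal/mol, which counts as about the same.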